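The forecaster could see the structures on both sides of the step and the bonds that change, and it could see no number of the calculation. The step as drawn is `C[S@+:3]([CH2:1][C:4](C1CCC1)=[CH2:6])[CH2-:7]>>C[S:3][CH2:7][CH2:6][C:4](C1CCC1)=[CH2:1]`. On the left, S3 bears a formal positive charge and three carbon substituents: a methyl group, the methylene C7 with a formal negative charge, and the methylene C1. C1 is joined to C4, and C4 carries a cyclobutyl ring and a double bond to the terminal carbon C6. On the right, the sulfur is uncharged and still holds the methyl group and C7, while C7 is now bonded to C6. In this product the double bond joins C4 and C1. Reading the two sides against each other, C6-C7 forms and C1-S3 breaks. C4-C6 drops to a single bond and C4-C1 rises to a double bond.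

The step drawn here, read from left to right, is a [2,3]-sigmatropic rearrangement of an allylic sulfonium or ammonium ylide.

The forecaster reasoned that a charge-separated ylide would become a neutral sulfide with a new carbon-carbon sigma bond and a retained pi bond. It reasoned that this change would release a great deal of energy. From that release it expected an early transition state, one looking more like the ylide than like the sulfide. The forecaster assumed that the cyclic arrangement of the five reacting atoms would carry no penalty. It reasoned that the electron flow around that ring was allowed. The unsubstituted methylene C7 was thought to be a reactive and poorly stabilized nucleophile, and that should bring the barrier down further. The forecaster judged that the cyclobutyl group on C4 would have only a minor effect on the barrier. For the early structure, the breaking bond C1-S3 was expected to be stretched moderately beyond its resting length. The forming bond C6-C7 was expected to stay long, since bond order would need to build up only slightly with the reactant lying so far above the product.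

The calculation locates a saddle point with a single imaginary frequency of 196i cm-1. The bond that breaks opens with C1-S3 at 1.99 Å at the reactant end of the path. The optimised saddle point has C1-S3 at 2.30 Å at the transition state. The forecast of 2.32 Å for C1-S3 is 0.02 Å longer than the calculated value and counts as a hit.

The new bond ends the path with C6-C7 at 1.54 Å at the product end of the path, and the saddle point holds C6-C7 at 2.86 Å at the transition state. The forecast of 2.30 Å for C6-C7 is 0.56 Å shorter than the calculated value.

Two further quantities now enter the account: by bond order is meant the Wiberg bond order in the IAO basis, by charge the IAO charge, at B3LYP-D3(BJ)/def2-SVP. The two bonds named in the drawing show a bond order of 0.19 for C6-C7 at the transition state and a bond order of 0.40 for C1-S3. Around the ring, the same structure also has a bond order of 1.25 for C4-C1, a bond order of 1.67 for C6-C4 and a bond order of 1.37 for S3-C7. The motion along the path can be read from the imaginary mode: of the stretching of the two forming and breaking bonds in the imaginary mode, C6-C7 makes up 65%, and of the stretching of the two forming and breaking bonds in the imaginary mode, C1-S3 makes up 35%. In terms of bond order, C6-C7 stands at 14% of its change in bond order at the transition state, and C1-S3 stands at 38% of its change in bond order. At the transition state, C1-S3 is further along than C6-C7. On average the two forming and breaking bonds stand at 26% of their change in bond order at the transition state, and the structure has a synchronicity of 0.54 at the transition state. As for the position of the saddle point on the path, the blind forecast that the transition state would be early holds: the saddle point is early.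

The charges can be followed atom by atom. The formally charged pair opens with S3 with a charge of 0.70 e at the reactant end of the path and C7 with a charge of -0.77 e. At the saddle point, the same two atoms carry S3 with a charge of 0.56 e at the transition state and C7 with a charge of -0.65 e. The two ends of the allyl unit open with C1 with a charge of -0.39 e at the reactant end of the path and C6 with a charge of -0.31 e. The saddle point has C1 with a charge of -0.38 e at the transition state and C6 with a charge of -0.31 e.

The energies remain. From here on, what follows is electronic energy with zero-point energy at ωB97M-V/def2-TZVP on geometries from B3LYP-D3(BJ)/def2-SVP in the gas phase wherever nothing else is named, with each barrier counted from the minimum at the reactant end of the path. Across the whole step the calculation gives a -50.8 kcal/mol reaction energy in electronic energy with zero-point energy between the minima at the two ends of the path at ωB97M-V/def2-TZVP//B3LYP-D3(BJ)/def2-SVP in the gas phase. Going from the gas phase to the SMD (solvation model based on density) continuum model of acetonitrile at B3LYP-D3(BJ)/def2-SVP, in electronic energy, moves the barrier, counted from the reactant at its lowest located minimum, by 0.1 kcal/mol, which counts as about the same. Going from the gas phase to the SMD (solvation model based on density) continuum model of toluene at B3LYP-D3(BJ)/def2-SVP, in electronic energy, moves the barrier, counted from the reactant at its lowest located minimum, by 0.2 kcal/mol, which counts as about the same. The height of the saddle point itself comes from five calculations. On the geometries optimised at B3LYP-D3(BJ)/def2-SVP, the saddle point's and those of the minima on both sides, the barrier in electronic energy with zero-point energy above the minimum at the reactant end of the path in the gas phase comes to 1.1 kcal/mol at B3LYP-D3(BJ)/def2-SVP, 2.9 kcal/mol at B3LYP-D3(BJ)/def2-TZVP, 5.8 kcal/mol at M06-2X/def2-TZVP, 4.5 kcal/mol at ωB97X-D/def2-SVP and 6.8 kcal/mol at ωB97M-V/def2-TZVP. The blind forecast of 13.0 kcal/mol for the barrier in electronic energy with zero-point energy above the minimum at the reactant end of the path at ωB97M-V/def2-TZVP//B3LYP-D3(BJ)/def2-SVP in the gas phase lies 6.2 kcal/mol over the calculated value.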